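`FC(F)(F)[C:4]#[N+:7][N-:5]c1ccccc1.C[CH:9]=[O:6]`

The bonds of this step change within a ring of five reacting atoms at the saddle point: C4, N7 and N5 of one molecule, C9 and O6 of the other. The reaction as drawn is `FC(F)(F)[C:4]#[N+:7][N-:5]c1ccccc1.C[CH:9]=[O:6]>>C[C@@H:9]1[N:5](c2ccccc2)[N:7]=[C:4](C(F)(F)F)[O:6]1`. As drawn, from left to right, this step is a 1,3-dipolar cycloaddition of a nitrile imine to a carbonyl group.

The nitrile imine is `FC(F)(F)[C:4]#[N+:7][N-:5]c1ccccc1`, built on a chain of three atoms, C4, N7 and N5. C4 bears the trifluoromethyl group and is joined to N7 by a triple bond. N7 carries a formal positive charge and is joined by a single bond to N5, which carries a formal negative charge and bears the phenyl group. The carbonyl compound is acetaldehyde, `C[CH:9]=[O:6]`: C9 bears a methyl group and a hydrogen atom, and O6 is joined to it by a double bond.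

Two bonds form between the molecules: C4-O6 joins one end of the chain to the carbonyl oxygen, and N5-C9 joins the other end to the carbonyl carbon. Within the chain, C4-N7 drops to a double bond. Within the carbonyl group, O6-C9 drops to a single bond. N7-N5 is drawn as a single bond on both sides of the arrow. The drawn structures give the two ends of the step; they leave open the order in which these bonds change.

The product, `C[C@H:9]1[O:6][C:4](C(F)(F)F)=[N:7][N:5]1c1ccccc1`, is a closed ring with no formal charges. In it, C4 bears the trifluoromethyl group, N7 by its double bond, and O6. C9 is a new stereocentre, drawn in one configuration, with its methyl group, its hydrogen atom, O6 and N5, and N5 keeps the phenyl group.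

Counted from the separated molecules; in this class two molecules meet at the saddle point; all at B3LYP-D3(BJ)/def2-SVP, geometries and harmonic frequencies too, as ideal gases at 298.15 K and 1 atm each. Added here are the changes in zero-point energy and thermal enthalpy and the entropy term, which is minus the temperature times the change in entropy. A correction of +14.0 kcal/mol leads from 3.5 kcal/mol in electronic energy to 17.5 kcal/mol in free energy. The entropy term alone comes to +13.4 kcal/mol: at the saddle point two molecules move as one unit, and free motion has turned into vibration. Over 39 counted reactions of the class: a median of +13.7 kcal/mol, +12.8 kcal/mol to +14.8 kcal/mol for four in five; here it lies inside that range. What to try on a further reaction of the class: add 13.7 kcal/mol, allow a margin of 1.1 kcal/mol; at least four cases in five stayed inside that. Here: 3.5 kcal/mol plus 13.7 kcal/mol makes 17.2 kcal/mol, against 17.5 kcal/mol computed: 0.3 kcal/mol apart, inside the margin.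

How often such an estimate holds was counted on some computed cases of the class; for further cases it may hold less often.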